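In `CO[C:4]#[CH:2]` a methoxy group sits directly on C4 of the triple bond, while C2 bears a hydrogen. In `c1ccc2c(c1)O[BH:6]O2` boron B6 carries H6 and two oxygens of a ring fused to a benzene ring. The step as drawn is `CO[C:4]#[CH:2].c1ccc2c(c1)O[BH:6]O2>>CO/[CH:4]=[CH:2]/[B:6]1Oc2ccccc2O1`. C2-B6 forms. C4-H6 forms in the same step. B6-H6 breaks. The step drawn here, read from left to right, is a hydroboration of an alkyne by a free monomeric borane, boron and hydrogen adding to one side over four centres.

From the structures alone, the barrier should depend on two opposing influences. The forecaster reasoned that the methoxy oxygen would push electron density toward C2. It pictured C2 as the nucleophilic end reaching for the empty orbital on boron. The forecaster expected C4 to acquire cationic character that the adjacent oxygen would stabilize. That polarization was expected to lower the barrier relative to an unactivated alkyne. The forecaster argued that the two ring oxygens would donate into the empty orbital of boron and damp its electrophilicity. For the overall energy, the forecaster mistakenly reasoned that the new carbon-hydrogen bond would be much stronger than the boron-hydrogen bond it replaced, when in fact the two are of similar strength. It also judged that the new carbon-boron bond would be sturdy. The forecaster concluded that the step would run downhill.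

The level is ωB97M-V/def2-TZVP//B3LYP-D3(BJ)/def2-SVP in the gas phase and the energies are given in electronic energy, unless something else is named; a barrier is counted from the separated molecules. The calculation gives a 21.6 kcal/mol barrier in electronic energy above the separated molecules at ωB97M-V/def2-TZVP//B3LYP-D3(BJ)/def2-SVP in the gas phase. The blind forecast of 19.0 kcal/mol for the barrier in electronic energy above the separated molecules at ωB97M-V/def2-TZVP//B3LYP-D3(BJ)/def2-SVP in the gas phase lies 2.6 kcal/mol under the calculated value.

A second count starts from the complex, and it comes to a 26.3 kcal/mol barrier in electronic energy above the complex of the two partners at ωB97M-V/def2-TZVP//B3LYP-D3(BJ)/def2-SVP in the gas phase. Counted from the complex of the two partners the barrier in electronic energy at B3LYP-D3(BJ)/def2-SVP in the gas phase is 6.1 kcal/mol higher than counted from the separated molecules. The depth of the complex is no sharp number here: in a double-zeta basis close partners borrow each other's basis functions, and that lowers both the complex and the transition state by a few kcal/mol against the separated molecules.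

The next question concerns the level of theory: keeping the structures of the saddle point and of the minima on both sides as B3LYP-D3(BJ)/def2-SVP gave them, the barrier in electronic energy above the separated molecules in the gas phase is 19.5 kcal/mol at B3LYP-D3(BJ)/def2-SVP, 24.9 kcal/mol at B3LYP/6-31G(d), 21.5 kcal/mol at M06-2X/6-31G(d), 21.6 kcal/mol at ωB97X-D/6-311+G(d,p) and 21.6 kcal/mol at ωB97M-V/def2-TZVP. Taken one at a time, going from B3LYP-D3(BJ)/def2-SVP to B3LYP/6-31G(d)//B3LYP-D3(BJ)/def2-SVP, in electronic energy in the gas phase, raises the barrier, counted from the separated molecules, by 5.4 kcal/mol. In the same comparison, going from B3LYP-D3(BJ)/def2-SVP to M06-2X/6-31G(d)//B3LYP-D3(BJ)/def2-SVP, in electronic energy in the gas phase, raises the barrier, counted from the separated molecules, by 2.0 kcal/mol, and going from B3LYP-D3(BJ)/def2-SVP to ωB97X-D/6-311+G(d,p)//B3LYP-D3(BJ)/def2-SVP, in electronic energy in the gas phase, raises the barrier, counted from the separated molecules, by 2.1 kcal/mol.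

The medium comes last. For toluene, going from the gas phase to a conductor-like polarizable continuum model of toluene at B3LYP-D3(BJ)/def2-SVP, in electronic energy, lowers the barrier, counted from the separated molecules, by 2.3 kcal/mol, and going from the gas phase to the SMD (solvation model based on density) continuum model of toluene at B3LYP-D3(BJ)/def2-SVP, in electronic energy, lowers the barrier, counted from the separated molecules, by 2.7 kcal/mol. For acetonitrile, going from the gas phase to a conductor-like polarizable continuum model of acetonitrile at B3LYP-D3(BJ)/def2-SVP, in electronic energy, lowers the barrier, counted from the separated molecules, by 4.2 kcal/mol, and going from the gas phase to the SMD (solvation model based on density) continuum model of acetonitrile at B3LYP-D3(BJ)/def2-SVP, in electronic energy, lowers the barrier, counted from the separated molecules, by 4.8 kcal/mol.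

The path then leads to the product. The step ends at a -58.0 kcal/mol reaction energy in electronic energy between the minima at the two ends of the path at ωB97M-V/def2-TZVP//B3LYP-D3(BJ)/def2-SVP in the gas phase. The same path also shows a -59.9 kcal/mol reaction energy in electronic energy between the minima at the two ends of the path at B3LYP-D3(BJ)/def2-SVP in the gas phase. The two sides show a -64.8 kcal/mol reaction energy in electronic energy between the separate, relaxed molecules of the two sides at ωB97M-V/def2-TZVP//B3LYP-D3(BJ)/def2-SVP in the gas phase. The blind forecast of -42.0 kcal/mol for the reaction energy in electronic energy between the separate, relaxed molecules of the two sides at ωB97M-V/def2-TZVP//B3LYP-D3(BJ)/def2-SVP in the gas phase lies 22.8 kcal/mol over the calculated value.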